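In this case the groups at the reacting atoms can be read straight from the drawing. The alkyne `COB(OC)[C:3]#[CH:8]` is terminal: C8 carries one hydrogen, and C3 carries a boron atom with two methoxy groups on it. The partner, diazomethane `[CH2:9]=[N+:7]=[N-:4]`, has a methylene end at C9, with two hydrogens on that carbon; the central N7 bears the positive formal charge and the terminal N4 the negative one. The whole change is drawn as `[CH2:9]=[N+:7]=[N-:4].COB(OC)[C:3]#[CH:8]>>COB(OC)[C:3]1=[CH:8][CH2:9][N:7]=[N:4]1`. As drawn, from left to right, this step is a 1,3-dipolar cycloaddition of a diazo compound to an alkyne. Two bonds form, each between one end of the diazo group and one alkyne carbon: C9-C8 links the methylene carbon to the hydrogen-bearing carbon, and N4-C3 links the terminal nitrogen to the boron-bearing carbon. The C9-N7 bond drops to a single bond, and C8-C3, a triple bond in the alkyne, is drawn as a double bond on the product side. The product is a five-membered ring of C3, C8, C9, N7 and N4, free of formal charges, in which C3 now bears boron and N4, and C8 bears C9 and its hydrogen. Gas phase, electronic energies, barriers from the complex of the two partners; the geometries come from B3LYP-D3(BJ)/def2-SVP. This step's barrier is 16.8 kcal/mol at M06-2X/def2-TZVP and 16.0 kcal/mol at ωB97M-V/def2-TZVP: it moves by -0.8 kcal/mol. The class's own record, 54 steps computed alike: a median move of -1.5 kcal/mol, eight of ten from -2.1 kcal/mol to -1.1 kcal/mol: this step lies over the upper end of that span. Take what M06-2X/def2-TZVP gives for the barrier of a next step computed alike, add the class's median, and the result estimates the ωB97M-V/def2-TZVP barrier within an allowance of 0.6 kcal/mol: among the steps counted the allowance covered eight of ten or more. This step's own barriers, 16.8 kcal/mol at M06-2X/def2-TZVP and 16.0 kcal/mol at ωB97M-V/def2-TZVP, differ by 0.8 kcal/mol; counting the median in, the sum is 15.3 kcal/mol, the distance 0.7 kcal/mol: outside the allowance. This step is one of the 54 steps counted.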